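The forecaster could see the structures and the bonds that change, and it could see no number of the calculation. The reaction as drawn is `O=c1o[cH:7][cH:9][cH:3][cH:4]1.CC(=O)N(C)[C:6](C)=[CH2:1]>>CC(=O)N(C)[C@:6]1(C)[C@@H:4]2C(=O)O[C@@H:7]([CH:9]=[CH:3]2)[CH2:1]1`. As drawn, from left to right, this step is a Diels-Alder reaction of a 2-pyrone with an alkene. Partner A is `O=c1[cH:4][cH:3][cH:9][cH:7]o1`, which bears C3, C4, C7 and C9, and partner B is `[CH2:1]=[C:6](C)N(C)C(C)=O`, which bears C1 and C6.

What must happen to the atoms? Two new carbon-carbon bonds form, C4-C6 and C7-C1, and they tie partner B across the ring of partner A. C4 stands next to the lactone carbonyl carbon, and C7 stands next to the ring oxygen. C6 carries a methyl group and the amide nitrogen, while C1 is the methylene end. Within the ring, C3-C9 rises to a double bond, and C4-C3 and C9-C7 drop to single bonds. C6-C1 drops to a single bond as well. The product is a bicyclic lactone.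

How would the two new bonds share the work? The forecaster reasoned that the amide nitrogen on C6 would make C1 the electron-rich carbon. It expected the largest empty-orbital coefficient of partner A at C7. The forecaster concluded that C7-C1 should be well advanced at the transition state and that C4-C6 should lag. It reasoned that the methyl group and the amide on C6 would hold that carbon away from C4 until late. The forecaster pictured C7-C1 as clearly the shorter of the two at the saddle point.

How high would the barrier be? The forecaster reasoned that the electron-rich partner should lower it. It expected a cost from the ring stabilisation to be given up and from the new quaternary centre at C6. The forecaster inferred a barrier from the balance of these effects.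

What would the transition state look like overall? The forecaster judged that the uneven progress of the new bonds and a ring only partly distorted would make it central.

Now the calculation, and the new bonds at the saddle point. The optimised structure has C4-C6 measuring 2.95 Å at the transition state. The forecast of 2.65 Å for C4-C6 came out 0.30 Å too short. For the other new bond, the calculation has C7-C1 measuring 1.88 Å. The forecast of 2.10 Å for C7-C1 came out 0.22 Å too long. Then come C4-C6 measuring 1.59 Å at the product end of the path and C7-C1 measuring 1.54 Å.

How much energy does the step take and return? What follows is electronic energy at ωB97M-V/def2-TZVP on geometries from B3LYP-D3(BJ)/def2-SVP in the gas phase wherever nothing else is named, with each barrier counted from the separated molecules. Over the whole step the calculation arrives at a reaction energy in electronic energy between the separate, relaxed molecules of the two sides at ωB97M-V/def2-TZVP//B3LYP-D3(BJ)/def2-SVP in the gas phase that comes to -27.5 kcal/mol. The cost of reaching the saddle point breaks into what each partner pays and what their contact returns. The 22.2 kcal/mol of electronic energy to distort partner A, the 14.7 kcal/mol of electronic energy to distort partner B and the electronic interaction energy of -25.6 kcal/mol between them add up to the barrier of 11.3 kcal/mol in electronic energy above the separated molecules at B3LYP-D3(BJ)/def2-SVP in the gas phase. The final figure for the climb is a barrier of 18.8 kcal/mol in electronic energy above the separated molecules at ωB97M-V/def2-TZVP//B3LYP-D3(BJ)/def2-SVP in the gas phase. The blind forecast of 23.0 kcal/mol for the barrier in electronic energy above the separated molecules at ωB97M-V/def2-TZVP//B3LYP-D3(BJ)/def2-SVP in the gas phase came out 4.2 kcal/mol too high.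

How far has the change in bonding come at the saddle point? Charges are IAO charges and bond orders are Wiberg bond orders in the IAO basis, at B3LYP-D3(BJ)/def2-SVP. The saddle point has C4-C6 with a bond order of 0.15 at the transition state and C7-C1 with a bond order of 0.57. C4-C6 has covered 16% of the way to its product bond order. C7-C1 has covered 58% of the way to its product bond order. Within the ring of partner A one finds C3-C9 with a bond order of 1.48, C4-C3 with a bond order of 1.41 and C9-C7 with a bond order of 1.24. In partner B there is C6-C1 with a bond order of 1.32. The two forming bonds have made 37% of their change in bond order on average. The blind forecast that the transition state would be central does not hold: the transition state is early.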